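In `C[C:2](=[O:1])[C:6](=[C:5]=[O:4])CC(C)C` the carbon C6 carries three groups: an isobutyl group, an acetyl group and the ketene unit. The acetyl group is built on C2, which bears a methyl group and the oxygen O1. The ketene unit is C5, doubly bonded to C6 and to O4. In `[CH:9]#[C:10]C` the triple bond joins C9, which bears a hydrogen, to C10, which bears a methyl group. The chain O1, C2, C6, C5 thus has an oxygen at one end and the ketene carbon at the other, and the two ends of the alkyne differ by one methyl group.

Which atoms can pair up? Each end of the chain takes one alkyne carbon, and there are two ways to do this. On the substituted carbon at ketene carbon path, O1-C9 and C5-C10 form, and the product is `C[c:2]1[o:1][cH:9][c:10](C)[c:5](=[O:4])[c:6]1CC(C)C`. On the substituted carbon at acyl oxygen path, O1-C10 and C5-C9 form, and the product is `C[c:10]1[cH:9][c:5](=[O:4])[c:6](CC(C)C)[c:2](C)[o:1]1`. Both products are drawn with a six-membered ring that holds one oxygen atom. The methyl group from the alkyne stands on the ring carbon bonded to C5 in the one product and on the ring carbon bonded to O1 in the other.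

What might one foresee from these drawings? The forecaster reasoned that C5 would be the electrophilic centre of the system. The forecaster thought that the methyl group on C10 would polarise the triple bond and leave the larger negative share on C9. It expected that C9 would bond to C5 and that C10 would pair with O1. It thought that a methyl group on the carbon approaching C5 would be hemmed in by the isobutyl group on C6. The forecaster expected that the substituted carbon at acyl oxygen path would have the lower barrier, and that a clear gap would separate the two paths.

Energies are given in electronic energy at ωB97M-V/def2-TZVP//B3LYP-D3(BJ)/def2-SVP in the gas phase, unless something else is named, and a barrier is counted from the separated molecules. The blind forecast that the substituted carbon at acyl oxygen path would have the lower barrier holds: the barrier in electronic energy above the separated molecules at ωB97M-V/def2-TZVP//B3LYP-D3(BJ)/def2-SVP in the gas phase on the substituted carbon at acyl oxygen path, 22.1 kcal/mol, is lower than that on the substituted carbon at ketene carbon path, 26.7 kcal/mol.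

On the separation between the two barriers, the barrier in electronic energy above the separated molecules at ωB97M-V/def2-TZVP//B3LYP-D3(BJ)/def2-SVP in the gas phase of the substituted carbon at ketene carbon path lies 4.6 kcal/mol above that of the substituted carbon at acyl oxygen path. The blind forecast of 3.5 kcal/mol for the gap by which the substituted carbon at acyl oxygen path would lie below the other, both barriers taken in electronic energy above the separated molecules at ωB97M-V/def2-TZVP//B3LYP-D3(BJ)/def2-SVP in the gas phase, came out 1.1 kcal/mol too small, which counts as a hit. With both barriers in place, the substituted carbon at acyl oxygen path is favoured over the substituted carbon at ketene carbon path, of the paths computed.

What do the saddle points look like in terms of the forming bonds? The bond orders are of Wiberg's kind, in the IAO basis, at B3LYP-D3(BJ)/def2-SVP. Start with the path that links O1 to C9. O1-C9 stands at 17% of its change in bond order at the transition state of the substituted carbon at ketene carbon path, and C5-C10 stands at 32% of its change in bond order. On average the two forming bonds stand at 24% of their change in bond order.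

The rival path links O1 to C10. O1-C10 stands at 11% of its change in bond order at the transition state of the substituted carbon at acyl oxygen path, and C5-C9 stands at 36% of its change in bond order. On average the two forming bonds stand at 23% of their change in bond order. At the transition state of the substituted carbon at acyl oxygen path, O1-C10 is less advanced than C5-C9.

Do the paths differ in how far the forming bonds have come overall? The mean share of their change in bond order that the two forming bonds have made at the transition state of the substituted carbon at acyl oxygen path, 23%, and that at the transition state of the substituted carbon at ketene carbon path, 24%, are about the same. And in how evenly the two bonds move? The synchronicity at the transition state of the substituted carbon at acyl oxygen path, 0.45, is smaller than that at the transition state of the substituted carbon at ketene carbon path, 0.70. Where do the transition states stand along the way from the separated molecules to the rings? The transition state is early in both paths.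

What remains is the far side of each transition state, the two finished rings. Set side by side, the reaction energy in electronic energy between the separate, relaxed molecules of the two sides at ωB97M-V/def2-TZVP//B3LYP-D3(BJ)/def2-SVP in the gas phase on the substituted carbon at acyl oxygen path, -59.8 kcal/mol, is lower than that on the substituted carbon at ketene carbon path, -57.7 kcal/mol.

Beside these stands one more pair of barriers: the barrier in electronic energy above the separated molecules at B3LYP-D3(BJ)/def2-SVP in the gas phase on the substituted carbon at ketene carbon path, 20.0 kcal/mol, is higher than that on the substituted carbon at acyl oxygen path, 15.9 kcal/mol.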